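`[CH2:8]=[O+:1][O-:7].Clc1cccc([CH:2]=[CH2:4])c1>>Clc1cccc([C@@H:2]2[O:7][O:1][CH2:8][CH2:4]2)c1`

`[CH2:8]=[O+:1][O-:7].CN(C)C(=O)[CH:2]=[CH2:4]>>CN(C)C(=O)[C@H:2]1[O:7][O:1][CH2:8][CH2:4]1`

The pair shown is made of two reactions of a single class: from left to right as drawn, a 1,3-dipolar cycloaddition of a carbonyl oxide to an alkene each time.

The same carbonyl oxide stands on the left-hand side of both reactions: the methylene carbon C8 is double-bonded to O1, which bears a positive formal charge and is singly bonded to O7, which bears a negative one. Its partner on that side is in each case an alkene with a terminal methylene carbon C4 double-bonded to C2, and C2 carries one hydrogen and the group that varies. The right-hand side of each reaction is a single molecule with a saturated five-membered ring of three carbon atoms and two adjacent oxygen atoms. In both reactions C8-C4 forms and O7-C2 forms, and the ring runs through C2, O7, O1, C8 and C4. C8-O1 drops to a single bond, C4-C2 drops to a single bond, and O1 and O7 carry no formal charge on the right-hand side. The one group that changes sits on C2. In the 3-chlorophenyl member it is a benzene ring with chlorine meta to the ring carbon bonded to C2. In the dimethylcarbamoyl member it is a carbonyl group whose carbon is bonded to C2 and to a nitrogen bearing two methyl groups. On each side of each reaction, this group stands directly on C2, an atom whose bonds change.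

Which member has the lower, that is the more negative, reaction energy is said only for differences above 1.0 kcal/mol; the four numbers rest on the structures optimised at B3LYP-D3(BJ)/def2-SVP, on which the harmonic frequencies are computed at the same level; one definition serves both members: right-hand side less left-hand side, taken between the separate, relaxed molecules of the two sides; the four reaction energies are computed at B3LYP-D3(BJ)/def2-SVP for the gas phase; a molecule's zero-point-corrected energy takes in, beside the electronic energy, the energy that its harmonic vibrations keep at absolute zero.

The 3-chlorophenyl member has a reaction energy of -65.9 kcal/mol in electronic energy, the dimethylcarbamoyl member one of -68.8 kcal/mol: a difference of 2.9 kcal/mol, and the dimethylcarbamoyl member lies lower.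

The reaction energies in the zero-point-corrected energy are -60.8 kcal/mol (the 3-chlorophenyl member) and -63.4 kcal/mol (the dimethylcarbamoyl member); the two differ by 2.6 kcal/mol, with the dimethylcarbamoyl member the lower.

The difference, the dimethylcarbamoyl member's reaction energy less the 3-chlorophenyl member's, is what a formal exchange would cost or give: the dimethylcarbamoyl member's reaction forwards together with the 3-chlorophenyl member's backwards.

The step from electronic energy to the zero-point-corrected energy changes the reaction energy of the 3-chlorophenyl member by +5.1 kcal/mol and that of the dimethylcarbamoyl member by +5.4 kcal/mol: the difference goes from -2.9 kcal/mol to -2.6 kcal/mol, a change of 0.3 kcal/mol.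

The count for this class covers 196 pairs built from 175 reactions: 0.2 kcal/mol is the median size of a difference's change, 5.2 kcal/mol that of a reaction energy's shift; in eight pairs out of ten the change is 0.4 kcal/mol or less; ranking is possible in electronic energy for 136 pairs: in the zero-point-corrected energy the ranking comes out the same in 130, opposite in none, too close to call in 6; this pair is part of that count.

If the pair is a new one of this class, the difference in electronic energy is kept as the estimate in the zero-point-corrected energy, with 0.4 kcal/mol either way covering eight cases out of ten; of the 136 ranked pairs the ranking survives in 130; single reaction energies are shifted at least twice as much, 5.2 kcal/mol against 0.2 kcal/mol in the median; whether the harmonic treatment is right in itself, these counts do not say.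

In this pair the difference changes by 0.3 kcal/mol, within the rule's 0.4 kcal/mol; the dimethylcarbamoyl member stays the lower member, in electronic energy and in the zero-point-corrected energy.

How often such an estimate holds was counted on some computed cases of the class; for further cases it may hold less often.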